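In `COC[n:5]1[n:8][c:3](-c2ccccc2)[o:4][c:7]1=O>>COC[N-:5][N+:8]#[C:3]c1ccccc1.O=[C:7]=[O:4]`, the reactant carries a methoxymethyl group on N5 and a phenyl group on C3. The methylene carbon of the methoxymethyl group is bonded directly to N5 and to the ether oxygen, which bears the methyl end. The phenyl ring is attached to C3 by a single bond. The reactant is a five-membered ring of two nitrogen atoms, two carbon atoms and one oxygen atom. N8 bears no substituent and stands between N5 and C3, O4 stands between C3 and C7, and C7 carries the exocyclic carbonyl oxygen and closes the ring to N5. The reaction is a fragmentation of one molecule into two. C3-O4 breaks and N5-C7 breaks, on either side of the link between C7 and O4, which opens the ring at two places and releases C7 with O4 and the carbonyl oxygen as carbon dioxide. In that small molecule, C7-O4 rises to a double bond, beside the double bond that C7 already has to the carbonyl oxygen. The remaining fragment is an open chain of N5, N8 and C3, in which C3-N8 rises to a triple bond, N8 bears a formal positive charge and N5 bears a formal negative charge. Of this reaction's class 34 reactions are computed by us and summarised on a card (the numbers of one class's reactions, counted together); each is, as drawn, a loss of carbon dioxide from a 1,3,4-oxadiazol-2(3H)-one to a nitrile imine; these reactions all start from a 3-methyl-1,3,4-oxadiazol-2-one with a group at position 5, a 3-ethyl-1,3,4-oxadiazol-2-one with a carbon group at position 5, a 5-methyl or 5-phenyl-1,3,4-oxadiazol-2-one with a group on nitrogen 3, or a 5-methyl-3-phenyl-1,3,4-oxadiazol-2-one with a group in the meta position. At ωB97M-V/def2-TZVP//B3LYP-D3(BJ)/def2-SVP in the gas phase, all energies are electronic; a barrier counts from the minimum at the reactant end of the path. From 57.0 kcal/mol to 61.1 kcal/mol run the middle eight tenths of the card's barriers; the median of all is 58.8 kcal/mol. The card's test on itself: each member is left out in turn and given the median of the others; the mean absolute error is 1.6 kcal/mol, and 79% of the estimates lie within two kcal/mol. Estimated from the other members alone, this reaction's barrier is 58.8 kcal/mol. 57.8 kcal/mol is the barrier from this reaction's own calculation. This barrier lies inside the span in which eight of ten of the card's barriers lie. The estimate is 1.0 kcal/mol too high; this miss is smaller than the card's mean error, 1.6 kcal/mol. At the saddle point, C3-O4: between 2.30 Å and 2.52 Å in eight of ten of the card's reactions, 2.47 Å by the card's estimate, 2.46 Å in the calculation; N5-C7: between 1.65 Å and 1.76 Å in eight of ten of the card's reactions, 1.67 Å by the card's estimate, 1.66 Å in the calculation.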